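What sits on the reacting atoms can be read straight off the drawn reaction, `COC(=O)[N-:4]/[N+:1](C)=[N:3]/C.CC(=O)O[CH:8]=[CH2:6]>>COC(=O)[N:4]1[N:1](C)[N:3](C)[CH2:6][C@@H:8]1OC(C)=O`. The step drawn here, read from left to right, is a 1,3-dipolar cycloaddition of an azimine to an alkene. The azimine, `C/[N:3]=[N+:1](\C)[N-:4]C(=O)OC`, is a chain of three nitrogens: N4, N1 and N3. N4 is a terminal nitrogen with the formal minus charge, and it carries a methoxycarbonyl group. N1 is the central nitrogen with the formal plus charge, and it carries a methyl group. N3 is the other terminal nitrogen; it also carries a methyl group, and the drawn double bond joins it to N1. The alkene, `[CH2:6]=[CH:8]OC(C)=O`, is vinyl acetate. C8 is its substituted carbon, bearing one hydrogen and the acetoxy group, attached through oxygen. C6 is the methylene end, with two hydrogens and no other substituent. Two bonds form: N3-C6 joins the terminal nitrogen bearing the methyl group to the methylene end, and N4-C8 joins the nitrogen bearing the methoxycarbonyl group to the carbon bearing the acetoxy group. N3-N1 drops to a single bond, and C6-C8 drops to a single bond. The transition state of this step has the exo shape. The product, `COC(=O)[N:4]1[C@@H:8](OC(C)=O)[CH2:6][N:3](C)[N:1]1C`, is a neutral five-membered ring of three nitrogens in a row and two carbons, and the formal charges of the azimine are gone. C8 is now a stereocentre, bearing N4, C6, the acetoxy group and one hydrogen. The geometries come from B3LYP-D3(BJ)/def2-SVP; the barriers, electronic energies in the gas phase, count from the separated molecules. This step's barrier is 13.3 kcal/mol at B3LYP/def2-SVP and 3.9 kcal/mol at B3LYP-D3(BJ)/def2-SVP: it moves by -9.4 kcal/mol. Its class, 162 steps computed alike, has a median of -10.3 kcal/mol for that change, with eight of ten from -11.6 kcal/mol to -8.5 kcal/mol: this step lies inside that span. For a next step of this class computed alike: add the class's median to the barrier at B3LYP/def2-SVP and allow for 1.8 kcal/mol: in eight of ten or more of these steps the sum lay that near the barrier at B3LYP-D3(BJ)/def2-SVP. For this step too the sum came within the allowance: 3.0 kcal/mol, 0.9 kcal/mol from its barrier at B3LYP-D3(BJ)/def2-SVP; taken as it is, the barrier at B3LYP/def2-SVP misses that at B3LYP-D3(BJ)/def2-SVP by 9.4 kcal/mol; this step is itself among the 162 steps counted. This step's barrier is better taken from ωB97M-V/def2-TZVP, which on the same geometries gives 11.3 kcal/mol.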